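What sits on and next to the reacting atoms? The reaction as drawn answers that: `CC(C)(C)O[C:2]1=[CH:4][CH2:1][N:6]=[N:9][C@@H:3]1C>>CC(C)(C)O/[C:2](=[CH:3]/C)[CH:4]=[CH2:1].[N:9]#[N:6]`. The reactant `C[C@H:3]1[N:9]=[N:6][CH2:1][CH:4]=[C:2]1OC(C)(C)C` is a six-membered ring of C2, C4, C1, N6, N9 and C3. C2 carries a tert-butoxy group through its oxygen atom. C3 carries a methyl group and one hydrogen, and it is a stereocentre as drawn. C4 carries one hydrogen, and C1 is a methylene carbon with two hydrogens and no other substituent. N6 and N9 carry no group at all.

As drawn, from left to right, this step is a retro-Diels-Alder loss of dinitrogen from a 3,6-dihydropyridazine to a diene.

Which bonds are lost? The ring holds its two nitrogen atoms by two carbon-nitrogen single bonds, one on each side of the nitrogen-nitrogen double bond. C3-N9 breaks, and C1-N6 breaks. The first of these lies on the carbon with the methyl group, directly beside the carbon with the tert-butoxy group. The second lies on the methylene carbon, directly beside C4. No pair of atoms that stands apart in the reactant is bonded in the products.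

Which bonds stay and change their order? Four carbon atoms remain joined in a chain, C3, C2, C4 and C1. C2-C4, the double bond of the ring, drops to a single bond. C3-C2 rises to a double bond. C4-C1 rises to a double bond. N6-N9 is a double bond in the reactant and the triple bond of dinitrogen, `N#N`, in the products.

Where do the groups end up? The second product is the diene `[CH2:1]=[CH:4]/[C:2](=[CH:3]\C)OC(C)(C)C`. Its tert-butoxy group stays on C2, now an inner carbon of the diene, bonded to both C3 and C4. Its methyl group stays on C3, now an end carbon of the diene that bears one hydrogen and is no longer a stereocentre. C4 is the other inner carbon, and C1 is the methylene end, with nothing on it beyond its two hydrogens.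

How far a bond has come means the share that it has made of its change in Wiberg bond order between the path's two ends; energies are electronic, at B3LYP-D3(BJ)/def2-SVP, in the gas phase, counted from the minimum at the reactant end of the path. 11.2 kcal/mol is the barrier, -31.1 kcal/mol the reaction energy. The saddle point has C3-N9 at 1.87 Å (bond order 0.55) and C1-N6 at 1.84 Å (bond order 0.58).

At the saddle point the two breaking bonds have come 40% of their way on the mean; its class, 274 steps computed alike, has a median of 38%, with eight of ten from 35% to 41%: this step lies at the upper edge of that span, within a point of its end. Cut in two at their median reaction energy, -31.5 kcal/mol, these steps stand so: the more downhill half has its saddle points at a median of 38%, the other half at 39%: within a point of each other: in this class the two halves do not part; this step is of the less downhill half. Beside two other classes computed alike, from the most downhill on, each with its median reaction energy and the median of how far the bonds have come at its saddle points: this step's class, 274 steps: -31.5 kcal/mol, 38%; a [2+2] cycloaddition of two ketenes to a cyclobutane-1,3-dione, 68 steps: -27.8 kcal/mol, 39%; a Nazarov cyclisation, 34 steps: -2.8 kcal/mol, 45%. Within 3 points of the median of this step's class: there lie eight of ten or more of its steps, and so much a next step of the class has to allow for.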